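Two paths leave one pair of starting structures, the alkyne `CC(C)(C1CCC1)[C:8]#[CH:9]` and `C[S:2][OH:1]`. C9 carries a hydrogen, and C8 carries the carbon with the two methyl groups and the cyclobutyl ring. On each path two bonds form and one breaks. The bond that breaks is O1-H1 on both: H1 leaves O1 for one end of C8-C9, and S2 attaches to the other end.

What differs is which end takes which atom. One path is drawn as `CC(C)(C1CCC1)[C:8]#[CH:9].C[S:2][OH:1]>>CC(C)(C1CCC1)/[CH:8]=[CH:9]/[S@:2](C)=[O:1]`, where C9-S2 forms and C8-H1 forms. Its name is the sulfur at less substituted carbon path. The other is drawn as `CC(C)(C1CCC1)[C:8]#[CH:9].C[S:2][OH:1]>>CC(C)(C1CCC1)[C:8](=[CH2:9])[S@:2](C)=[O:1]`, where C8-S2 forms and C9-H1 forms. Its name is the sulfur at more substituted carbon path.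

Distances and charges both enter below, and by bond order is meant the Wiberg bond order in the IAO basis, by charge the IAO charge, at B3LYP-D3(BJ)/def2-SVP. A sceptic has three things to settle. How far have the changing bonds come at each transition state? How high is each barrier? And can the gap between the two barriers carry a verdict?

Distance is the place to begin. With S2 going to C9, what has to be known is where H1 stands between O1 and C8, and how close S2 has come. The saddle point shows C8-H1 at 1.43 Å and C9-S2 at 2.37 Å and O1-H1 at 1.18 Å at the transition state of the sulfur at less substituted carbon path. Does H1 sit evenly between its old partner and its new one? In terms of progress, at the transition state of the sulfur at less substituted carbon path, O1-H1 and C8-H1 are about equally far along.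

The path with S2 going to C8 poses the same queries. Its optimised structure has C9-H1 at 1.44 Å and C8-S2 at 2.42 Å and O1-H1 at 1.16 Å at the transition state of the sulfur at more substituted carbon path. For the transfer of H1 on this path, O1-H1 and C9-H1 are about equally far along at the transition state of the sulfur at more substituted carbon path. Where along each path do these saddle points stand? In the calculation, the transition state is central in both paths.

Geometry leaves the heights open, and the energies come next. Energies are given in electronic energy at ωB97M-V/def2-TZVP//B3LYP-D3(BJ)/def2-SVP in the gas phase and a barrier is counted from the separated molecules, unless something else is named. How high are the two saddle points? The computed values are these two: the barrier in electronic energy above the separated molecules at ωB97M-V/def2-TZVP//B3LYP-D3(BJ)/def2-SVP in the gas phase on the sulfur at less substituted carbon path, 15.5 kcal/mol, and that on the sulfur at more substituted carbon path, 14.6 kcal/mol, are about the same. Can that spacing name a path? Put as a gap, the barrier in electronic energy above the separated molecules at ωB97M-V/def2-TZVP//B3LYP-D3(BJ)/def2-SVP in the gas phase of the sulfur at more substituted carbon path and that of the sulfur at less substituted carbon path lie 0.9 kcal/mol apart, which counts as about the same. On the verdict, the sulfur at more substituted carbon path and the sulfur at less substituted carbon path lie too close to name a winner.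

What, then, tells the two transition states apart? Some features can be set aside at once: the two paths are about the same in the O1-H1 distance, the charge on O1 and the charge on H1, all at the transition state. The carbons are the next thing to inspect. Along the path that sends S2 to C9, the saddle point carries a charge of -0.17 e on C8 at the transition state of the sulfur at less substituted carbon path and a charge of -0.23 e on C9. Along the path that sends S2 to C8, it carries a charge of -0.37 e on C9 at the transition state of the sulfur at more substituted carbon path and a charge of -0.02 e on C8. And the sulfur itself? Here the charge on S2 at the transition state of the sulfur at less substituted carbon path, 0.63 e, is more positive than that at the transition state of the sulfur at more substituted carbon path, 0.60 e.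

The two products remain to be compared. For the whole step, the reaction energy in electronic energy between the separate, relaxed molecules of the two sides at ωB97M-V/def2-TZVP//B3LYP-D3(BJ)/def2-SVP in the gas phase on the sulfur at more substituted carbon path, -26.9 kcal/mol, is higher than that on the sulfur at less substituted carbon path, -29.9 kcal/mol. One check is left for the sceptic: what do the barriers come to at the level of the geometries? There the barrier in electronic energy above the separated molecules at B3LYP-D3(BJ)/def2-SVP in the gas phase on the sulfur at less substituted carbon path, 8.8 kcal/mol, and that on the sulfur at more substituted carbon path, 8.4 kcal/mol, are about the same.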